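Student: How much does the barrier of this step differ from one level of theory to another?

Tutor: Read the groups off the drawn step, `CN1[CH2:1][CH:4]=[C:9](C(C)(C)C)[CH2:5]1>>Cn1[cH:1][cH:4][c:9](C(C)(C)C)[cH:5]1.[H][H]`. The ring nitrogen carries a methyl group and is bonded to both C1 and C5. C1 bears H1 and C5 bears H5. C5 is also bonded to C9, and C9 carries a tert-butyl group. C4, bonded to C1, has one hydrogen and shares the double bond with C9.

Now compare the two sides. H1-C1 and C5-H5 break, and H1-H5 forms. C1-C4 and C9-C5 each rise to a double bond, and C4-C9 drops to a single bond. The step drawn here, read from left to right, is a loss of dihydrogen from a five-membered ring (a 1,4-elimination across the ring).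

The saddle point and the minima on both sides were optimised at B3LYP-D3(BJ)/def2-SVP, and every other level here is a single point on those geometries. So two questions are open. How high is the barrier at the level of the geometry? And what does each other level give for the barrier and the reaction energy?

What follows is electronic energy at B3LYP-D3(BJ)/def2-SVP in the gas phase wherever nothing else is named, with each barrier counted from the reactant at its lowest located minimum. On these geometries, the step has a 45.6 kcal/mol barrier in electronic energy above the reactant at its lowest located minimum at B3LYP-D3(BJ)/def2-SVP in the gas phase. For the step as a whole, the calculation finds a reaction energy in electronic energy between the separate, relaxed molecules of the two sides at B3LYP-D3(BJ)/def2-SVP in the gas phase that comes to 5.5 kcal/mol.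

Next comes a level with the same functional and another basis set. On those geometries, the calculation gives a 48.4 kcal/mol barrier in electronic energy above the reactant at its lowest located minimum at B3LYP-D3(BJ)/6-31G(d)//B3LYP-D3(BJ)/def2-SVP in the gas phase. For the reaction, it returns a reaction energy in electronic energy between the separate, relaxed molecules of the two sides at B3LYP-D3(BJ)/6-31G(d)//B3LYP-D3(BJ)/def2-SVP in the gas phase that comes to 7.7 kcal/mol. As for the shift, in electronic energy in the gas phase, the change from B3LYP-D3(BJ)/def2-SVP to B3LYP-D3(BJ)/6-31G(d)//B3LYP-D3(BJ)/def2-SVP raises the barrier, counted from the reactant at its lowest located minimum, by 2.8 kcal/mol.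

Now take a second functional on that basis set. What barrier comes out? On the same geometries, the step has a 50.1 kcal/mol barrier in electronic energy above the reactant at its lowest located minimum at M06-2X/6-31G(d)//B3LYP-D3(BJ)/def2-SVP in the gas phase. The two sides of the step are separated by a reaction energy in electronic energy between the separate, relaxed molecules of the two sides at M06-2X/6-31G(d)//B3LYP-D3(BJ)/def2-SVP in the gas phase that comes to 8.6 kcal/mol. In electronic energy in the gas phase, the change from B3LYP-D3(BJ)/def2-SVP to M06-2X/6-31G(d)//B3LYP-D3(BJ)/def2-SVP raises the barrier, counted from the reactant at its lowest located minimum, by 4.5 kcal/mol.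

Keep that second functional and change the basis set. On those geometries, the step now has a 49.1 kcal/mol barrier in electronic energy above the reactant at its lowest located minimum at M06-2X/6-311+G(d,p)//B3LYP-D3(BJ)/def2-SVP in the gas phase. For the reaction, the calculation returns a reaction energy in electronic energy between the separate, relaxed molecules of the two sides at M06-2X/6-311+G(d,p)//B3LYP-D3(BJ)/def2-SVP in the gas phase that comes to 6.6 kcal/mol. In electronic energy in the gas phase, the change from B3LYP-D3(BJ)/def2-SVP to M06-2X/6-311+G(d,p)//B3LYP-D3(BJ)/def2-SVP raises the barrier, counted from the reactant at its lowest located minimum, by 3.5 kcal/mol.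

One more functional remains, on the basis set just used. What barrier comes out on those geometries? The step has a 49.7 kcal/mol barrier in electronic energy above the reactant at its lowest located minimum at ωB97X-D/6-311+G(d,p)//B3LYP-D3(BJ)/def2-SVP in the gas phase. The step as a whole comes with a reaction energy in electronic energy between the separate, relaxed molecules of the two sides at ωB97X-D/6-311+G(d,p)//B3LYP-D3(BJ)/def2-SVP in the gas phase that comes to 8.9 kcal/mol. In electronic energy in the gas phase, the change from B3LYP-D3(BJ)/def2-SVP to ωB97X-D/6-311+G(d,p)//B3LYP-D3(BJ)/def2-SVP raises the barrier, counted from the reactant at its lowest located minimum, by 4.1 kcal/mol.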